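Look at the step and start with the bonds: two new bonds have to be made in `CC(=O)/[CH:8]=[N+:7](/C)[O-:5].COC[C:3](C)=[CH2:2]>>COC[C@:3]1(C)[C@H:8](C(C)=O)[N:7](C)[O:5][CH2:2]1`, and they are C8-C3 and O5-C2. What gives way to make room for them? No bond is drawn as breaking outright, but C8-N7 drops to a single bond, and so does C3-C2. The step drawn here, read from left to right, is a 1,3-dipolar cycloaddition of a nitrone to an alkene.

Where do you find the saddle point? It was optimised at B3LYP-D3(BJ)/def2-SVP, as were the minima on both sides, and every other level you meet today is a single point on those geometries. At that saddle point the reacting atoms form a ring of five atoms, and the shape is endo, with the acetyl carbonyl group s-trans to the C8-N7 double bond.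

Two questions are open for you now. What does a change of level do to this one barrier? And how high is the barrier at each level?

What follows is electronic energy at B3LYP-D3(BJ)/def2-SVP in the gas phase, with each barrier counted from the separated molecules, wherever nothing else is named.

Start with the shifts, and with the dispersion term: at B3LYP-D3(BJ)/def2-SVP, in electronic energy, the D3(BJ) dispersion term lowers the barrier, counted from the separated molecules, by 12.4 kcal/mol. Now take the next level along, and in electronic energy in the gas phase, the change from B3LYP-D3(BJ)/def2-SVP to PBE0-D3(BJ)/def2-SVP//B3LYP-D3(BJ)/def2-SVP moves the barrier, counted from the separated molecules, by 0.6 kcal/mol: the two values count as about the same. Two levels remain, and their names share one functional with two different basis sets. Here is the first of them: in electronic energy in the gas phase, the change from B3LYP-D3(BJ)/def2-SVP to M06-2X/6-311+G(d,p)//B3LYP-D3(BJ)/def2-SVP raises the barrier, counted from the separated molecules, by 3.8 kcal/mol. And the second? In electronic energy in the gas phase, the change from B3LYP-D3(BJ)/def2-SVP to M06-2X/def2-TZVP//B3LYP-D3(BJ)/def2-SVP raises the barrier, counted from the separated molecules, by 6.9 kcal/mol.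

So what are the barriers themselves? Begin where the geometry was found, and you have a barrier of 8.6 kcal/mol in electronic energy above the separated molecules at B3LYP-D3(BJ)/def2-SVP in the gas phase. Leave out the dispersion term and the calculation has a barrier of 21.0 kcal/mol in electronic energy above the separated molecules at B3LYP/def2-SVP//B3LYP-D3(BJ)/def2-SVP in the gas phase. Next comes a barrier of 8.0 kcal/mol in electronic energy above the separated molecules at PBE0-D3(BJ)/def2-SVP//B3LYP-D3(BJ)/def2-SVP in the gas phase. The pair that remains opens with a barrier of 12.4 kcal/mol in electronic energy above the separated molecules at M06-2X/6-311+G(d,p)//B3LYP-D3(BJ)/def2-SVP in the gas phase. It closes with a barrier of 15.5 kcal/mol in electronic energy above the separated molecules at M06-2X/def2-TZVP//B3LYP-D3(BJ)/def2-SVP in the gas phase.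

Now turn to the far end of the step, the product `COC[C@@]1(C)CON(C)[C@H]1C(C)=O`, and keep the same order of levels. Where the geometry was found, you get a -27.7 kcal/mol reaction energy in electronic energy between the separate, relaxed molecules of the two sides at B3LYP-D3(BJ)/def2-SVP in the gas phase. Next comes a -16.4 kcal/mol reaction energy in electronic energy between the separate, relaxed molecules of the two sides at B3LYP/def2-SVP//B3LYP-D3(BJ)/def2-SVP in the gas phase. After it you reach a -34.6 kcal/mol reaction energy in electronic energy between the separate, relaxed molecules of the two sides at PBE0-D3(BJ)/def2-SVP//B3LYP-D3(BJ)/def2-SVP in the gas phase. The pair of levels with the shared functional opens with a -34.2 kcal/mol reaction energy in electronic energy between the separate, relaxed molecules of the two sides at M06-2X/6-311+G(d,p)//B3LYP-D3(BJ)/def2-SVP in the gas phase. It closes with a -31.0 kcal/mol reaction energy in electronic energy between the separate, relaxed molecules of the two sides at M06-2X/def2-TZVP//B3LYP-D3(BJ)/def2-SVP in the gas phase.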